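Notes on one shift, for later use. What the forecaster could see: the two structures, the list of bonds that change, the level and the medium. What it could not see: any number from the calculation, so no energy, no length, no charge.

Here is the drawing: `C=C=[CH:8][NH:3]/[CH:4]=[N:7]/C>>[H]/[N:3]=[CH:4]/[N:7](C)[CH:8]=C=C`.

Reading it forward. In the reactant, C8 is the end of the allene chain that hangs on N3, and C8 carries one hydrogen. N3 carries one hydrogen as well and is joined to C4. C4 is drawn double to N7, and N7 carries the methyl group. In the product, C8 hangs on N7 beside the methyl group, N3 keeps its hydrogen and C4 is drawn double to N3. So C8-N7 forms and N3-C8 breaks, while N3-C4 rises to a double bond and C4-N7 drops to a single bond. The allene chain is drawn the same on both sides, and the chain N3, C4, N7 stays connected throughout. The atoms N3, C4, N7 and C8 are the reacting atoms, and at the transition state they form a ring of four atoms.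

From the structures alone, the forecaster pictured C8 bridging the two nitrogens in that ring. It reasoned that C8 would have to hold on to both nitrogens at once. It also expected the pi system of the nitrogen-carbon-nitrogen unit to be forced out of conjugation, which should cost energy. The allenyl group was expected to help somewhat. The forecaster thought that C8 could use its pi orbitals toward both nitrogens, and that the far end of the allene could take up electron density. It argued that the methyl group on N7 would make that nitrogen a somewhat better nucleophile. The forecaster judged that these helps would be outweighed by the cost of two partial nitrogen-carbon bonds, and it inferred one figure for the barrier from that.

For the shape, the forecaster reasoned that reactant and product were close to mirror images in bonding. The transition state should then be essentially symmetric, with a central position. Both partial bonds should be stretched, and the forecaster expected C8-N7 to be slightly longer than N3-C8.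

Now the calculation. What follows is electronic energy at ωB97M-V/def2-TZVP on geometries from B3LYP-D3(BJ)/def2-SVP in the gas phase wherever nothing else is named, with each barrier counted from the minimum at the reactant end of the path. The path has a single stage. The climb to the saddle point is the question to settle now.

Keeping the structures of the saddle point and of the minima on both sides as B3LYP-D3(BJ)/def2-SVP gave them, the barrier in electronic energy above the minimum at the reactant end of the path in the gas phase is 67.3 kcal/mol at B3LYP-D3(BJ)/def2-SVP, 69.9 kcal/mol at M06-2X/def2-TZVP and 67.9 kcal/mol at ωB97M-V/def2-TZVP. The blind forecast of 39.0 kcal/mol for the barrier in electronic energy above the minimum at the reactant end of the path at ωB97M-V/def2-TZVP//B3LYP-D3(BJ)/def2-SVP in the gas phase was 28.9 kcal/mol too low.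

The other end of the path comes next, with a -2.0 kcal/mol reaction energy in electronic energy between the minima at the two ends of the path at ωB97M-V/def2-TZVP//B3LYP-D3(BJ)/def2-SVP in the gas phase.

Now the geometry at the saddle point, bond by bond. The path opens with N3-C8 measuring 1.40 Å at the reactant end of the path, and the saddle point has N3-C8 measuring 1.80 Å at the transition state. The forecast of 1.94 Å for N3-C8 was 0.14 Å too long, which counts as a hit. On the other side, the product carries C8-N7 measuring 1.40 Å at the product end of the path, and the saddle point has C8-N7 measuring 1.82 Å at the transition state. The forecast of 1.98 Å for C8-N7 was 0.16 Å too long. Side by side, C8-N7 at the transition state, 1.82 Å, and N3-C8, 1.80 Å, are about the same.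

Now for the electrons. Charges are IAO charges and bond orders are Wiberg bond orders in the IAO basis, at B3LYP-D3(BJ)/def2-SVP.

Charges on the three atoms that carry the shift come next. The migrating carbon appears as C8 with a charge of -0.08 e at the reactant end of the path and C8 with a charge of -0.01 e at the transition state. The nitrogen that lets go of it appears as N3 with a charge of -0.28 e at the reactant end of the path and N3 with a charge of -0.40 e at the transition state. The nitrogen that takes it up appears as N7 with a charge of -0.34 e at the reactant end of the path and N7 with a charge of -0.22 e at the transition state.

Then the bonding at the saddle point. The two bonds of the shift itself carry a bond order of 0.53 for C8-N7 and a bond order of 0.55 for N3-C8. Inside the nitrogen-carbon-nitrogen unit the saddle point shows a bond order of 1.47 for N3-C4 and a bond order of 1.49 for C4-N7.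

How far has each of the two bonds come? C8-N7 stands at 49% of its change in bond order, and N3-C8 stands at 49% of its change in bond order. On average the two forming and breaking bonds stand at 49% of their change in bond order. N3-C8 and C8-N7 are about equally far along at the transition state, and the saddle point comes with a synchronicity of 1.00 at the transition state. The blind forecast that the transition state would be central holds: this is a central transition state.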